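Let us start with the two dienes on the board, `[CH2:5]=[CH:4][C:7](=[CH2:1])Br` and `[CH2:5]=[CH:4][C:7](=[CH2:1])F`, each facing the same partner, `O=C1CC[CH:3]=[C:2]1Br`. The bromo member has a bromine on C7, the fluoro member has a fluorine there, and nothing else differs. The partner carries its own bromine on C2, beside the carbonyl carbon, and a hydrogen on C3. Two bonds form, C5-C2 and C1-C3, and a new ring of six atoms closes. C7 gains neither of these bonds. It is joined to C1, one end of the diene, and to C4, with C5, the other end, beyond C4. The varied group therefore stands next to an atom that gains a bond.

What does exchanging fluorine for bromine on that carbon do to the barrier? Unless something else is named, an energy here is an electronic energy at ωB97M-V/def2-TZVP on geometries from B3LYP-D3(BJ)/def2-SVP in the gas phase, and a barrier is counted from the separated molecules. The members are compared by their exo transition states, and the endo ones are left out. In the calculation, going from the fluoro member to the bromo member lowers the barrier in electronic energy above the separated molecules at ωB97M-V/def2-TZVP//B3LYP-D3(BJ)/def2-SVP in the gas phase by 1.2 kcal/mol, from 22.5 kcal/mol to 21.3 kcal/mol.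

Now we turn to the transition states. Bond orders are Wiberg bond orders in the IAO basis, at B3LYP-D3(BJ)/def2-SVP. The varied group stands beside C1, and C1-C3 is the bond to ask about now. How long is it at the saddle point, and what share of its change has it made? The two members are about the same in the C1-C3 distance, the share of its change in bond order that C5-C2 has made and the share of its change in bond order that C1-C3 has made, all at the transition state.

Then comes C5-C2, the bond whose diene end lies beyond C4. Setting the two saddle points side by side, C5-C2 at the transition state of the fluoro member, 2.46 Å, is shorter than that bond at the transition state of the bromo member, 2.50 Å.

Within each member, which of the two new bonds has come further? The optimised structure of the bromo member has lengths of 2.50 Å for C5-C2 and 2.07 Å for C1-C3 at the transition state of the bromo member, and at the transition state of the bromo member, C1-C3 is further along than C5-C2. The optimised structure of the fluoro member has lengths of 2.46 Å for C5-C2 and 2.08 Å for C1-C3 at the transition state of the fluoro member, and at the transition state of the fluoro member, C1-C3 is further along than C5-C2. And where on the path do these saddle points sit? The transition state is early in both members.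

Where does each step end? The reaction energy in electronic energy between the separate, relaxed molecules of the two sides at ωB97M-V/def2-TZVP//B3LYP-D3(BJ)/def2-SVP in the gas phase for the bromo member, -45.5 kcal/mol, is lower than that for the fluoro member, -44.2 kcal/mol.

Returning to the barrier, the barrier in electronic energy above the separated molecules at B3LYP-D3(BJ)/def2-SVP in the gas phase for the bromo member, 14.3 kcal/mol, is lower than that for the fluoro member, 15.8 kcal/mol.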